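Start with what stands on the atoms that react in `O=[N+]([O-])c1cccc([C@H:1]2[CH:9]=[CH:8][CH2:2][S@:3](=O)[O:4]2)c1>>O=[N+]([O-])c1cccc(/[CH:1]=[CH:9]/[CH:8]=[CH2:2])c1.O=[S:3]=[O:4]`: C1 carries one hydrogen, the ring oxygen O4, the alkene carbon C9 and a benzene ring, and that benzene ring has a nitro group meta to the point of attachment. C2 is a methylene, with two hydrogens, joined to C8 and to the sulfur S3. As drawn, from left to right, this step is a retro-hetero-Diels-Alder loss of sulfur dioxide from a sultine to a diene.

The reactant is a six-membered ring made of C1, C9, C8, C2, S3 and O4, read round in that order. It has one carbon-carbon double bond, C8-C9, and its sulfur carries another oxygen, doubly bonded and outside the ring. C1 and S3 are both drawn as stereocentres. Two single bonds of the ring break: C2-S3, between the methylene and the sulfur, and C1-O4, between the benzylic carbon and the ring oxygen. O4 stays on S3, and the O4-S3 bond rises to a double bond, so the sulfur leaves as sulfur dioxide, bearing two doubly bonded oxygens and no carbon. In the carbon chain, C1-C9 rises to a double bond and C2-C8 rises to a double bond, while C8-C9 drops to a single bond. The new diene is an open chain with the benzene ring on C1, a trans C1-C9 double bond, and C2 as a terminal methylene. At the saddle point the reacting atoms form a ring of six atoms, and the shape is exo.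

Both barriers are electronic energies in the gas phase, counted from the reactant at its lowest located minimum, on geometries from B3LYP-D3(BJ)/def2-SVP. From B3LYP/def2-SVP to B3LYP-D3(BJ)/def2-SVP this step's barrier goes from 16.2 kcal/mol to 15.9 kcal/mol: by -0.3 kcal/mol. Of its class 78 steps are computed alike: for them that move has a median of -0.6 kcal/mol, and eight of ten lie between -2.1 kcal/mol and +0.3 kcal/mol: this step lies inside that span. For a next step of this class computed alike: add the class's median to the barrier at B3LYP/def2-SVP and allow for 1.5 kcal/mol: so near the sum came to the barrier at B3LYP-D3(BJ)/def2-SVP in eight of ten or more of these steps. For this step too the sum came within the allowance: 15.6 kcal/mol, 0.3 kcal/mol from its barrier at B3LYP-D3(BJ)/def2-SVP.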